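The forecaster's first thought would go to the ring carbon that carries the pentafluorophenyl group. The step as drawn is `O=[S@@:4]1[O:3][CH2:6][CH:9]=[CH:5][C@@H:8]1c1c(F)c(F)c(F)c(F)c1F>>O=[S:4]=[O:3].Fc1c(F)c(F)c(/[CH:8]=[CH:5]\[CH:9]=[CH2:6])c(F)c1F`. The step drawn here, read from left to right, is a retro-hetero-Diels-Alder loss of sulfur dioxide from a sultine to a diene. The ring of the reactant has six atoms: S4, O3, C6, C9, C5 and C8. S4 also bears a second oxygen, and C8 bears the aryl ring, while C6 is a methylene end. C8-S4 and C6-O3 break, C5-C9 drops to a single bond, and C8-C5, C9-C6 and O3-S4 each rise to a double bond.

From the structures one would expect C8-S4 to stretch strongly at the transition state. The forecaster reasoned that cleaving this bond would build up delocalisation at C8, and it thought that a carbon-sulfur bond would be long and weak from the outset. The forecaster pictured C6 as an unsubstituted methylene end with no such help, and it reasoned that the stronger carbon-oxygen bond would stretch less. The forecaster inferred that the weakened carbon-sulfur bond should keep the free-energy barrier down. It also reasoned that the entropy of a released gas molecule should do the same. The forecaster concluded that bond breaking would be advanced but incomplete at the saddle point, and that the transition state would be central.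

The calculated path begins at a reactant with C8-S4 at 1.90 Å at the reactant end of the path and C6-O3 at 1.43 Å. The stationary point at the top of the path has a single imaginary frequency of 442i cm-1. Its geometry shows C8-S4 at 2.60 Å at the transition state. The forecast of 2.55 Å for C8-S4 was 0.05 Å too short, which counts as a hit. Next comes the other breaking bond, C6-O3 at 1.87 Å. The forecast of 2.05 Å for C6-O3 was 0.18 Å too long.

Now the energy of this structure. Unless something else is named, an energy here is a free energy (harmonic, 1 M) at ωB97M-V/def2-TZVP on geometries from B3LYP-D3(BJ)/def2-SVP in the gas phase, and a barrier is counted from the minimum at the reactant end of the path. The path computed for this step runs through the exo saddle point. The climb to the saddle point comes out as a 28.1 kcal/mol barrier in free energy (harmonic, 1 M) above the minimum at the reactant end of the path at ωB97M-V/def2-TZVP//B3LYP-D3(BJ)/def2-SVP in the gas phase. The blind forecast of 24.0 kcal/mol for the barrier in free energy (harmonic, 1 M) above the minimum at the reactant end of the path at ωB97M-V/def2-TZVP//B3LYP-D3(BJ)/def2-SVP in the gas phase was 4.1 kcal/mol too low. The whole step comes with a -0.6 kcal/mol reaction energy in free energy (harmonic, 1 M) between the minima at the two ends of the path at ωB97M-V/def2-TZVP//B3LYP-D3(BJ)/def2-SVP in the gas phase.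

How far have the bonds come at the saddle point? The charges are IAO charges and the bond orders are of Wiberg's kind, in the IAO basis, at B3LYP-D3(BJ)/def2-SVP. The computed structure has a bond order of 0.27 for C8-S4 at the transition state and a bond order of 0.47 for C6-O3. Along the carbon chain stand a bond order of 1.37 for C8-C5, a bond order of 1.33 for C9-C6 and a bond order of 1.49 for C5-C9, and the sulfur-oxygen link of the ring shows a bond order of 1.11 for O3-S4. On the departing fragment, the charges go from S4 with a charge of 1.24 e at the reactant end of the path to S4 with a charge of 1.18 e at the transition state. The ring oxygen goes from O3 with a charge of -0.56 e at the reactant end of the path to O3 with a charge of -0.63 e at the transition state. C8-S4 has made 67% of its change in bond order, and C6-O3 has made 50% of its change in bond order. On average the two breaking bonds stand at 58% of their change in bond order. The motion across the top of the path divides as follows in the calculation: C8-S4 makes up 9% of the stretching of the two breaking bonds in the imaginary mode, and C6-O3 makes up 91% of the stretching of the two breaking bonds in the imaginary mode. Where on the path does this structure lie? The blind forecast that the transition state would be central holds: the saddle point is central.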